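I look at the drawing before anything else. Here is the methylthio member as a reaction: `CC[C:7]#[N+:1][O-:6].CS[C:2]1=[CH:9]C(=O)C=CC1=O>>CC[C:7]1=[N:1][O:6][C@@H:9]2C(=O)C=CC(=O)[C@:2]12SC`. The first partner is the nitrile oxide `CC[C:7]#[N+:1][O-:6]`. It is the same in all four members. C7 carries an ethyl group and is bonded to N1. N1 carries the formal positive charge. O6 sits on N1 and carries the formal negative charge.

The second partner is `CS[C:2]1=[CH:9]C(=O)C=CC1=O`. It is a six-membered ring with two carbonyl groups and two ring double bonds. The double bond that reacts is C2-C9. C2 carries the methylthio group. C9 carries a hydrogen. Each of these two carbons sits next to a carbonyl carbon.

Now I read off what must happen. Two bonds form: C7-C2 and O6-C9. C2-C9 drops to a single bond. At the transition state the reacting atoms form a ring of five atoms. I check this against the product `CC[C:7]1=[N:1][O:6][C@@H:9]2C(=O)C=CC(=O)[C@:2]12SC`. It holds a new five-membered ring, and C2 and C9 are both in it. C7-N1 is drawn double there. C2 now has four bonds to atoms other than hydrogen, and the methylthio group is still on it.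

What changes from member to member? I compare the ring partners of the other members: `O=C1C=CC(=O)[C:2](Cl)=[CH:9]1`, `O=C1C=CC(=O)[C:2](Br)=[CH:9]1` and `O=C1C=CC(=O)[C:2](F)=[CH:9]1`. The chloro, bromo and fluoro members each have a halogen on C2. The methylthio member has sulfur there, with a methyl group behind it. I sort them that way: three halogens and one sulfur. In every member the varied group stands directly on a reacting atom. C9 has the same surroundings in all four as drawn.

The forecaster reasoned that the rate would depend on how easily C7 could approach C2. It thought that this would hang on how electron deficient C2 was and on how much the group on C2 would get in the way. It argued that the halogens would draw electron density through the bonds and would keep the barrier low. It reasoned that fluorine would offer the least resistance to C7 as the smallest halogen. It thought that fluorine would sit best on a tetrahedral carbon. It expected chlorine to be larger and a weaker withdrawer, with bromine larger and weaker again. It expected the barrier to creep up from chloro to bromo. It reasoned that sulfur would donate its lone pair into the ring and would blunt the electrophilicity of C2. It expected the methylthio group to take the most room at C2 of the four groups. It judged that the order would be fluoro lowest, then chloro, then bromo, with methylthio clearly highest.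

I have the structures. Now I need energies. Unless the sentence names something else, read every energy as electronic energy at ωB97M-V/def2-TZVP on geometries from B3LYP-D3(BJ)/def2-SVP in the gas phase and every barrier as measured from the separated molecules.

Now the barriers. The blind forecast that the barriers would rise in the order the fluoro member, the chloro member, the bromo member and the methylthio member does not hold: in rising order of the barrier in electronic energy above the separated molecules at ωB97M-V/def2-TZVP//B3LYP-D3(BJ)/def2-SVP in the gas phase: the bromo member, 8.6 kcal/mol, and the chloro member, 9.5 kcal/mol, about the same; the fluoro member, 10.9 kcal/mol, and the methylthio member, 11.8 kcal/mol, about the same. Across the series the calculation gives a range of 3.2 kcal/mol between the lowest and the highest value of the barrier in electronic energy above the separated molecules at ωB97M-V/def2-TZVP//B3LYP-D3(BJ)/def2-SVP in the gas phase in the series.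

I take one quantity at a time, and I start with the energy of the whole step. In rising order of the reaction energy in electronic energy between the separate, relaxed molecules of the two sides at ωB97M-V/def2-TZVP//B3LYP-D3(BJ)/def2-SVP in the gas phase: the bromo member, -39.9 kcal/mol; the chloro member, -38.8 kcal/mol, and the fluoro member, -38.5 kcal/mol, about the same; the methylthio member, -35.4 kcal/mol.

Does the reaction energy go along with the barrier here?

Among the four members, in every pair that differs in both, the lower barrier in electronic energy above the separated molecules at ωB97M-V/def2-TZVP//B3LYP-D3(BJ)/def2-SVP in the gas phase goes with the lower reaction energy between the separate, relaxed molecules of the two sides; in one further pair the barrier differs though the reaction energy does not.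

Next I go to the transition state and the bonds in it. Bond orders are Wiberg bond orders in the IAO basis and charges are IAO charges, at B3LYP-D3(BJ)/def2-SVP.

How far along is the path at that point? The transition state is early in all four members. I take the fluoro member for a closer look: C7-C2 has covered 37% of the way to its product bond order at the transition state of the fluoro member, and O6-C9 has covered 30% of the way to its product bond order. I set the bromo member beside it: C7-C2 has covered 35% of the way to its product bond order at the transition state of the bromo member, and O6-C9 has covered 32% of the way to its product bond order.

I want the distance too. In rising order of the length of C7-C2 at the transition state: the fluoro member, 2.08 Å; the chloro member, 2.12 Å, and the methylthio member, 2.12 Å, and the bromo member, 2.14 Å, about the same.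

Now the atom that carries the varied group. In rising order of the charge on C2 at the transition state: the methylthio member, -0.16 e; the bromo member, -0.13 e; the chloro member, -0.08 e; the fluoro member, 0.22 e.

Does the charge on C2 go along with the barrier here?

Among the four members, in two of the four pairs that differ in both, the lower barrier in electronic energy above the separated molecules at ωB97M-V/def2-TZVP//B3LYP-D3(BJ)/def2-SVP in the gas phase goes with the more negative charge on C2 at the transition state, in the other two with the more positive: the two do not go one way together.

C9 is the other ring carbon that takes a new bond. In rising order of the charge on C9 at the transition state: the fluoro member, -0.17 e; the chloro member, -0.13 e, and the methylthio member, -0.13 e, and the bromo member, -0.12 e, about the same.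

That leaves the two atoms of the nitrile oxide. In the fluoro member I find C7 with a charge of 0.06 e at the transition state of the fluoro member and O6 with a charge of -0.28 e. In the methylthio member I find C7 with a charge of 0.07 e at the transition state of the methylthio member and O6 with a charge of -0.29 e.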